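`O=[S:6]1(=O)[CH2:1][CH:10]=[CH:4][C:3](c2ccc(Cl)cc2)=[CH:8][CH2:7]1`

The sulfonyl group of this ring has a methylene carbon on each side, C1 and C7, and each of these carbons is joined to an alkene carbon: C10 next to C1 and C8 next to C7. The reaction as drawn is `O=[S:6]1(=O)[CH2:1][CH:10]=[CH:4][C:3](c2ccc(Cl)cc2)=[CH:8][CH2:7]1>>O=[S:6]=O.Clc1ccc(/[C:3](=[CH:4]/[CH:10]=[CH2:1])[CH:8]=[CH2:7])cc1`. The step drawn here, read from left to right, is a cheletropic loss of sulfur dioxide from a 2,7-dihydrothiepine 1,1-dioxide to a hexa-1,3,5-triene whose middle double bond is cis along the chain.

The left side is one molecule, `O=[S:6]1(=O)[CH2:1][CH:10]=[CH:4][C:3](c2ccc(Cl)cc2)=[CH:8][CH2:7]1`: a seven-membered ring of six carbons and the sulfur S6, which carries two oxygens. The ring holds two carbon-carbon double bonds, C10-C4 and C3-C8, joined by the single bond C4-C3. C3 bears a para-chlorophenyl group. C10, C4 and C8 carry one hydrogen each.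

The right side is two separate molecules. One is sulfur dioxide, `O=[S:6]=O`, made up of S6 and its two oxygens. The other is the open-chain triene `[CH2:1]=[CH:10]/[CH:4]=[C:3](\[CH:8]=[CH2:7])c1ccc(Cl)cc1`, whose six chain carbons run C1, C10, C4, C3, C8, C7.

Two bonds break: C1-S6 and C7-S6. No new bond joins two atoms that were unbonded on the left side. Along the chain, the bonds between carbons change their drawn order. C1-C10 rises to a double bond, and C10-C4 drops to a single bond. C4-C3 rises to a double bond, and C3-C8 drops to a single bond. C8-C7 rises to a double bond. C1 and C7 are the two methylene ends of the triene, and the para-chlorophenyl group stands on C3, an inner carbon of the chain.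

Electronic energies in the gas phase are used throughout; a reaction energy is the difference between the separate, relaxed molecules of the two sides; both levels are run on one set of geometries, from B3LYP-D3(BJ)/def2-SVP. This step's reaction energy is 4.8 kcal/mol at B3LYP/def2-SVP and 13.7 kcal/mol at B3LYP-D3(BJ)/def2-SVP: a shift of +8.9 kcal/mol. Over 137 counted steps of this class, the median shift is +8.9 kcal/mol and eight of ten fall between +8.4 kcal/mol and +9.9 kcal/mol; among those counted, this step lies inside that span. For a further step of this class, add 8.9 kcal/mol to its reaction energy at B3LYP/def2-SVP to estimate the one at B3LYP-D3(BJ)/def2-SVP, allowing 1.0 kcal/mol, that span's farthest reach from its median; it is the shift's spread that the margin measures: how near either level comes to the true value is another matter. On this step 4.8 kcal/mol plus 8.9 kcal/mol gives 13.7 kcal/mol, which is the value computed at B3LYP-D3(BJ)/def2-SVP to the tenth. On the same geometries the more reliable ωB97M-V/def2-TZVP gives this step a reaction energy of +21.5 kcal/mol.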